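`O=[C:4]1[CH:9]=[C:5](C(F)(F)F)[C@@H:1]1c1cccnc1`

When the group on C1 of this small ring ketone is swapped, what happens to the barrier for opening the ring?

Start with the 3-pyridyl member, drawn here as a reaction with its reacting atoms labelled: `O=[C:4]1[CH:9]=[C:5](C(F)(F)F)[C@@H:1]1c1cccnc1>>O=[C:4]=[CH:9]/[C:5](C(F)(F)F)=[CH:1]\c1cccnc1`. The starting material is a four-membered ring ketone that carries a trifluoromethyl group on its ring double bond. Reading the labels round the ring gives C1, C4, C9 and C5. C4 is the ketone carbon, C5 bears the trifluoromethyl group, and C1 bears one hydrogen and the 3-pyridyl ring. In the step, C4-C1 breaks. C4-C9 rises to a double bond, C5-C1 rises to a double bond, and C9-C5 drops to a single bond. The ring is gone at the end, and the product is an open chain.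

The other member is `C[Si](C)(C)[C@H:1]1[C:4](=O)[CH:9]=[C:5]1C(F)(F)F`. It has the same ring and the same trifluoromethyl group, with a trimethylsilyl group on C1 where the 3-pyridyl ring stood. The change sits directly on C1, an atom that loses a bond in this step. Anyone planning work on these rings has three plain questions. How high is the barrier for each member? What does the swap do at the transition state, at C1 and at its partner C4? Where does each step end?

The barriers come first, and the level here is ωB97M-V/def2-TZVP//B3LYP-D3(BJ)/def2-SVP in the gas phase and the kind of energy electronic energy, save where another is named; a barrier is measured from the minimum at the reactant end of the path. In the calculation, going from the trimethylsilyl member to the 3-pyridyl member raises the barrier in electronic energy above the minimum at the reactant end of the path at ωB97M-V/def2-TZVP//B3LYP-D3(BJ)/def2-SVP in the gas phase by 3.7 kcal/mol, from 24.9 kcal/mol to 28.6 kcal/mol.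

Now to the transition states, and the bond orders are of Wiberg's kind, in the IAO basis and the charges are IAO charges, at B3LYP-D3(BJ)/def2-SVP. The bond to ask about is the one that breaks, C4-C1, with C1 carrying the changed group and C4 at its other end. How stretched is that bond in each member, and what charge sits on C4? The optimised structures answer both: the two members are about the same in the C4-C1 distance and the charge on C4, all at the transition state. Then comes the carbon that carries the swapped group itself. What charge does C1 hold at the saddle point? Here the charge on C1 at the transition state of the trimethylsilyl member, -0.50 e, is more negative than that at the transition state of the 3-pyridyl member, -0.22 e. Along the reaction path, the transition state is central in both members.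

Next, the far ends of the two paths, the open chains `O=C=C/C(=C\c1cccnc1)C(F)(F)F` and `C[Si](C)(C)/C=C(\C=C=O)C(F)(F)F`. For these two products, the reaction energy in electronic energy between the minima at the two ends of the path at ωB97M-V/def2-TZVP//B3LYP-D3(BJ)/def2-SVP in the gas phase for the 3-pyridyl member, -5.5 kcal/mol, is lower than that for the trimethylsilyl member, -1.5 kcal/mol.

Last, back to the two members once more. The trimethylsilyl member comes to a 22.8 kcal/mol barrier in electronic energy above the minimum at the reactant end of the path at B3LYP-D3(BJ)/def2-SVP in the gas phase for the trimethylsilyl member. The 3-pyridyl member comes to a 24.8 kcal/mol barrier in electronic energy above the minimum at the reactant end of the path at B3LYP-D3(BJ)/def2-SVP in the gas phase for the 3-pyridyl member.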